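What barriers do the four paths of the cycloaddition of `C=C/C=C/Br` with `CC(C)=CC=O` have, and how do their transition states differ?

In the diene `Br/[CH:9]=[CH:3]/[CH:8]=[CH2:4]` a bromine sits on the terminal carbon C9, and the other terminus, C4, is a methylene end. In the dienophile `C[C:1](C)=[CH:6]C=O` C1 carries two methyl groups, and C6 carries the formyl group and one hydrogen. Two new bonds close a six-membered ring in each product. The termini can meet the dienophile in two ways. In the ortho pairing C4-C1 and C9-C6 form, as in `Br/[CH:9]=[CH:3]/[CH:8]=[CH2:4].C[C:1](C)=[CH:6]C=O>>C[C:1]1(C)[CH2:4][CH:8]=[CH:3][C@H:9](Br)[C@H:6]1C=O`. In the meta pairing C4-C6 and C9-C1 form, as in `Br/[CH:9]=[CH:3]/[CH:8]=[CH2:4].C[C:1](C)=[CH:6]C=O>>C[C:1]1(C)[C@@H:9](Br)[CH:3]=[CH:8][CH2:4][C@H:6]1C=O`. In both pairings C8-C3 rises to a double bond, and C4-C8, C3-C9 and C1-C6 drop to a single bond. Each pairing comes as an endo and an exo path, named by the formyl group. The four paths are exo ortho, endo meta, endo ortho and exo meta.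

From the structures one would expect the bromine on C9 to act as a mild donor through its lone pairs. The forecaster reasoned that C4 would then be the more nucleophilic end of the diene. It reasoned that the aldehyde group would make C1 the more electrophilic end of the dienophile. The forecaster argued that polar matching would pair C4 with C1 and C9 with C6. The forecaster expected that the meta paths would bring the bromine on C9 up against the two methyl groups on C1. It expected that both ortho paths would lie below both meta paths. The forecaster thought that the aldehyde group would tuck under the diene, and it expected that the endo path would lie below the exo path in each pairing. The forecaster expected that the barriers would rise in the order endo ortho, exo ortho, endo meta, exo meta.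

The level is ωB97M-V/def2-TZVP//B3LYP-D3(BJ)/def2-SVP in the gas phase, the energies are given in electronic energy and a barrier is counted from the separated molecules, unless something else is named. The blind forecast that the barriers would rise in the order the endo ortho path, the exo ortho path, the endo meta path and the exo meta path stays open: the calculation does not settle it: in rising order of the barrier in electronic energy above the separated molecules at ωB97M-V/def2-TZVP//B3LYP-D3(BJ)/def2-SVP in the gas phase: the exo ortho path, 20.9 kcal/mol, and the endo ortho path, 21.2 kcal/mol, and the endo meta path, 21.3 kcal/mol, and the exo meta path, 21.6 kcal/mol, about the same.

For the ortho pair, the barrier in electronic energy above the separated molecules at ωB97M-V/def2-TZVP//B3LYP-D3(BJ)/def2-SVP in the gas phase of the endo ortho path and that of the exo ortho path lie 0.3 kcal/mol apart, which counts as about the same. The exo ortho path and the endo ortho path lie too close to name a winner. Turning to the meta pairing, the barrier in electronic energy above the separated molecules at ωB97M-V/def2-TZVP//B3LYP-D3(BJ)/def2-SVP in the gas phase of the endo meta path and that of the exo ortho path lie 0.4 kcal/mol apart, which counts as about the same. Likewise, the barrier in electronic energy above the separated molecules at ωB97M-V/def2-TZVP//B3LYP-D3(BJ)/def2-SVP in the gas phase of the exo meta path and that of the exo ortho path lie 0.7 kcal/mol apart, which counts as about the same. Across the paths the calculation gives a range of 0.7 kcal/mol between the lowest and the highest value of the barrier in electronic energy above the separated molecules at ωB97M-V/def2-TZVP//B3LYP-D3(BJ)/def2-SVP in the gas phase in the series.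

What do the transition states look like? Bond orders are Wiberg bond orders in the IAO basis and charges are IAO charges, at B3LYP-D3(BJ)/def2-SVP. As for the position on the path, the transition state is early in all four paths.

C4-C1 has made 48% of its change in bond order at the transition state of the exo ortho path, and C9-C6 has made 27% of its change in bond order. At the transition state of the exo ortho path, C4-C1 is further along than C9-C6.

The endo meta path closes its ring through C4-C6 and C9-C1. C4-C6 has made 34% of its change in bond order at the transition state of the endo meta path, and C9-C1 has made 36% of its change in bond order. C9-C1 and C4-C6 are about equally far along at the transition state of the endo meta path.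

The endo ortho path forms the bonds of the exo ortho path. C4-C1 has made 50% of its change in bond order at the transition state of the endo ortho path, and C9-C6 has made 26% of its change in bond order. C4-C1 is further along than C9-C6 at the transition state of the endo ortho path.

The exo meta path forms the bonds of the endo meta path. C4-C6 has made 35% of its change in bond order at the transition state of the exo meta path, and C9-C1 has made 37% of its change in bond order. C9-C1 and C4-C6 are about equally far along at the transition state of the exo meta path.

At the dienophile carbons the calculation finds C1 with a charge of 0.08 e at the transition state of the exo ortho path and C6 with a charge of -0.21 e. The meta pairing shows C1 with a charge of 0.08 e at the transition state of the endo meta path and C6 with a charge of -0.19 e.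

Each path ends at its drawn product. One finds a reaction energy on the exo ortho path of -43.9 kcal/mol in electronic energy between the separate, relaxed molecules of the two sides at ωB97M-V/def2-TZVP//B3LYP-D3(BJ)/def2-SVP in the gas phase. Next comes a reaction energy on the endo meta path of -43.5 kcal/mol in electronic energy between the separate, relaxed molecules of the two sides at ωB97M-V/def2-TZVP//B3LYP-D3(BJ)/def2-SVP in the gas phase. Then comes a reaction energy on the endo ortho path of -43.0 kcal/mol in electronic energy between the separate, relaxed molecules of the two sides at ωB97M-V/def2-TZVP//B3LYP-D3(BJ)/def2-SVP in the gas phase. The calculation also gives a reaction energy on the exo meta path of -44.5 kcal/mol in electronic energy between the separate, relaxed molecules of the two sides at ωB97M-V/def2-TZVP//B3LYP-D3(BJ)/def2-SVP in the gas phase.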